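Student: What has to happen at the reacting atoms in `Clc1ccc(N2CC[C@H]3C[C@@H]2C[N:8]3CCC[CH2:9][Br:2])cn1>>Clc1ccc(N2CC[C@H]3C[C@@H]2C[N+:8]32CCC[CH2:9]2)cn1.[Br-:2]`, and how high is the barrier?

Tutor: Begin with the neighbours of those atoms. N8 is an amine nitrogen with three carbon neighbours. Two of them belong to the bicyclic framework, and the third opens a chain of four carbons. C9 is the terminal methylene carbon of that chain and carries Br2. The chlorinated pyridine ring sits on the other nitrogen of the bicycle, so it is not directly attached to N8.

Read left to right, the step is a ring closure in which an amine displaces bromide from its own chain. N8-C9 forms and C9-Br2 breaks. The product has a new five-membered ring, a formal positive charge on N8 and a separate bromide anion.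

Two questions come next: how long are these two bonds at the saddle point, and how much of each is present there? In the reactant, the optimised structure has C9-Br2 measuring 1.95 Å at the reactant end of the path. The transition state shows 1.98 Å for N8-C9 and 2.54 Å for C9-Br2 at the transition state. In the product, the calculation has N8-C9 measuring 1.51 Å at the product end of the path.

Now for the bonding at the saddle point. For this question, the Wiberg bond orders come from GFN2-xTB. The transition state has an N8-C9 bond order of 0.37 at the transition state, beside a C9-Br2 bond order of 0.51.

What remains is the energy of these structures. OrbMol v2, a neural network potential, gave the geometries and energies. In this answer, all is gas phase and free energy (298 K, 1 atm, low modes after Grimme), with the minimum at the reactant end of the path as the zero, unless said otherwise. The calculation gives a barrier of 28.0 kcal/mol. And where do the products lie? For them, the computed result is a reaction energy that comes to 9.8 kcal/mol between the minima at the two ends of the path, where the products lie together as an ion pair. Only one starting conformer was followed. The potential learned to reproduce ωB97M-V/def2-TZVPD energies and forces. The reaction energy is uphill only because nothing solvates the ions in the gas phase: in a polar solvent such a ring closure runs downhill, to the ammonium salt.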